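The reactant `C=[C:8]([OH:7])/[CH:6]=[CH:3]/O` is a chain of four carbons with two hydroxyl groups. C8 carries the hydroxyl oxygen O7 and a terminal methylene group. C6 stands next to C8 and bears one hydrogen. C3 stands next to C6 and bears the second hydroxyl group. In the product `C=[C:8]=[CH:6][CH:3](O)[OH:7]` both hydroxyl groups sit on C3.

Which bonds must change? C3-O7 forms and C8-O7 breaks. C3-C6 drops to a single bond, and C8-C6 rises to a double bond. The methylene group stays doubly bonded to C8, so C8 holds two double bonds in the product. The reacting atoms O7, C8, C6 and C3 form a ring of four atoms at the transition state.

What would one expect from the structures alone? The forecaster pictured a single continuous motion with no intermediate. It reasoned that a four-membered migration of oxygen should lack a good orbital pathway. The forecaster thought that O7 would have to detach partly with charge separation, so that the barrier should be very high with no solvent to support the charges. The forecaster judged the cumulated product to be the less stable side, and it reasoned that the transition state should therefore lie close to the product. The forecaster held that the skeleton would have to release O7 from C8 before C3 could reach it, so the cleavage should run ahead of the bond formation.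

Two conventions are needed for the walk along the path. On the energies, what follows is electronic energy at B3LYP-D3(BJ)/def2-SVP in the gas phase wherever nothing else is named, with each barrier counted from the minimum at the reactant end of the path. On the bonds, by bond order is meant the Wiberg bond order in the IAO basis.

Where does O7 stand between its two carbons close to the top of the path? The calculation gives a point there: at 49% of the stretch of the path in which the bonds change the electronic energy at B3LYP-D3(BJ)/def2-SVP in the gas phase is 71.3 kcal/mol above the minimum at the reactant end of the path, with C3-O7 at 1.82 Å (bond order 0.48), C8-O7 at 1.72 Å (0.63).

How high is the top itself? The calculation gives a barrier of 71.8 kcal/mol in electronic energy above the minimum at the reactant end of the path at B3LYP-D3(BJ)/def2-SVP in the gas phase. On the same geometries the second method gives a barrier of 70.9 kcal/mol in electronic energy above the minimum at the reactant end of the path at ωB97M-V/def2-TZVP//B3LYP-D3(BJ)/def2-SVP in the gas phase. On the height, the blind forecast of 56.0 kcal/mol for the barrier in electronic energy above the minimum at the reactant end of the path at B3LYP-D3(BJ)/def2-SVP in the gas phase came out 15.8 kcal/mol too low.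

Where on the path does the top lie? According to the calculation, the transition state comes at 53% of the stretch of the path in which the bonds change. On its position, the blind forecast that the transition state would be late does not hold: judged by how far the bond changes have come, the transition state is central.

What remains to look at is the product end of the stretch, where O7 has its new partner. The calculation shows that at 97% of the stretch of the path in which the bonds change the electronic energy at B3LYP-D3(BJ)/def2-SVP in the gas phase is 34.7 kcal/mol above the minimum at the reactant end of the path, with C3-O7 at 1.47 Å (bond order 0.91), C8-O7 at 2.23 Å (0.05).

Does the path pause anywhere on the way? On its shape, the blind forecast that the path would run in one stage holds: the path runs in one stage.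

And the sequence of the two bonds to O7? On that question, the forecast that C8-O7 would change before C3-O7 along the path stays open: the calculation does not settle it.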